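I look at the drawing: `C1CO[B:1]([CH2:7][C:3]#[CH:8])O1.C1CC1[CH:4]=[O:5]>>C1CO[B:1]([O:5][C@H:4](C2CC2)[CH:8]=[C:3]=[CH2:7])O1`. B1 sits in a five-membered ring between two oxygens, and it carries the methylene carbon C7. C7 is bonded to C3, the inner carbon of the triple bond, and C8 is the terminal carbon with its hydrogen. On the other molecule, the carbonyl carbon C4 carries O5 and a cyclopropyl ring. I commit to the bond changes. C8-C4 forms, B1-O5 forms, and C7-B1 breaks. C3-C7 rises to a double bond, C3-C8 drops to a double bond, and O5-C4 drops to a single bond. As drawn, from left to right, this step is a propargylboration of an aldehyde, in which the far end of the triple bond takes the carbonyl carbon over a ring of six.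

How high is the climb? The forecaster reasoned that the two ring oxygens donate into the empty orbital of boron. That should leave boron only moderately Lewis acidic and raise the barrier somewhat. The cyclopropyl group should neither hinder the approach nor strongly deactivate the carbonyl. The alkyne end should be a somewhat poorer nucleophile, and the forecaster thought that forming the allene would cost a little more. The forecaster judged that the strong boron-oxygen bond would outweigh the other changes in the balance. The step should be clearly downhill; the allene penalty should trim the release slightly.

Now I need numbers. The level is ωB97M-V/def2-TZVP//B3LYP-D3(BJ)/def2-SVP in the gas phase and the energies are given in electronic energy, unless something else is named; a barrier is counted from the separated molecules. The calculation gives a barrier of 9.0 kcal/mol in electronic energy above the separated molecules at ωB97M-V/def2-TZVP//B3LYP-D3(BJ)/def2-SVP in the gas phase. For this climb, the blind forecast of 18.0 kcal/mol for the barrier in electronic energy above the separated molecules at ωB97M-V/def2-TZVP//B3LYP-D3(BJ)/def2-SVP in the gas phase was 9.0 kcal/mol too high.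

I move on to the other kinds of energy. Zero-point energy is the energy that a molecule's vibrations keep even in their lowest state. With that term I write down a barrier of 10.2 kcal/mol in electronic energy with zero-point energy above the separated molecules at ωB97M-V/def2-TZVP//B3LYP-D3(BJ)/def2-SVP in the gas phase. Enthalpy brings a barrier of 9.0 kcal/mol in enthalpy above the separated molecules at ωB97M-V/def2-TZVP//B3LYP-D3(BJ)/def2-SVP in the gas phase. Free energy comes next, and I note a barrier of 25.6 kcal/mol in free energy (harmonic, 1 atm) above the separated molecules at ωB97M-V/def2-TZVP//B3LYP-D3(BJ)/def2-SVP in the gas phase. Treating the low modes differently, I note a barrier of 25.0 kcal/mol in free energy (low modes after Grimme, 1 atm) above the separated molecules at ωB97M-V/def2-TZVP//B3LYP-D3(BJ)/def2-SVP in the gas phase. Changing the standard state, I note a barrier of 23.7 kcal/mol in free energy (harmonic, 1 M) above the separated molecules at ωB97M-V/def2-TZVP//B3LYP-D3(BJ)/def2-SVP in the gas phase. With both changes I have a barrier of 23.1 kcal/mol in free energy (low modes after Grimme, 1 M) above the separated molecules at ωB97M-V/def2-TZVP//B3LYP-D3(BJ)/def2-SVP in the gas phase.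

Now I keep the geometries and change the method. With the saddle point and the minima on both sides kept as optimised at B3LYP-D3(BJ)/def2-SVP, the barrier in electronic energy above the separated molecules in the gas phase comes to 3.9 kcal/mol at B3LYP-D3(BJ)/def2-SVP, 11.9 kcal/mol at B3LYP/6-31G(d), 9.0 kcal/mol at B3LYP-D3(BJ)/def2-TZVP, 3.3 kcal/mol at M06-2X/6-31G(d) and 9.0 kcal/mol at ωB97M-V/def2-TZVP. I take the shifts one at a time. Set against B3LYP-D3(BJ)/def2-SVP, B3LYP/6-31G(d)//B3LYP-D3(BJ)/def2-SVP raises the barrier, counted from the separated molecules, by 8.0 kcal/mol, both in electronic energy in the gas phase. Set against B3LYP-D3(BJ)/def2-SVP, B3LYP-D3(BJ)/def2-TZVP//B3LYP-D3(BJ)/def2-SVP raises the barrier, counted from the separated molecules, by 5.1 kcal/mol, both in electronic energy in the gas phase. Set against B3LYP-D3(BJ)/def2-SVP, M06-2X/6-31G(d)//B3LYP-D3(BJ)/def2-SVP moves the barrier, counted from the separated molecules, by 0.6 kcal/mol, which counts as about the same, both in electronic energy in the gas phase.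

Continuum solvent comes last among the shifts. Going from the gas phase to a conductor-like polarizable continuum model of toluene at B3LYP-D3(BJ)/def2-SVP, in electronic energy, raises the barrier, counted from the separated molecules, by 1.1 kcal/mol. Going from the gas phase to the SMD (solvation model based on density) continuum model of toluene at B3LYP-D3(BJ)/def2-SVP, in electronic energy, raises the barrier, counted from the separated molecules, by 1.4 kcal/mol. Going from the gas phase to a conductor-like polarizable continuum model of acetonitrile at B3LYP-D3(BJ)/def2-SVP, in electronic energy, raises the barrier, counted from the separated molecules, by 1.9 kcal/mol. Going from the gas phase to the SMD (solvation model based on density) continuum model of acetonitrile at B3LYP-D3(BJ)/def2-SVP, in electronic energy, raises the barrier, counted from the separated molecules, by 2.0 kcal/mol.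

Where does the step lead? I find a reaction energy in electronic energy between the minima at the two ends of the path at B3LYP-D3(BJ)/def2-SVP in the gas phase that comes to -31.6 kcal/mol. I also find a reaction energy in electronic energy between the minima at the two ends of the path at ωB97M-V/def2-TZVP//B3LYP-D3(BJ)/def2-SVP in the gas phase that comes to -30.3 kcal/mol. The separated species give a reaction energy in electronic energy between the separate, relaxed molecules of the two sides at ωB97M-V/def2-TZVP//B3LYP-D3(BJ)/def2-SVP in the gas phase that comes to -39.6 kcal/mol. The blind forecast of -26.0 kcal/mol for the reaction energy in electronic energy between the separate, relaxed molecules of the two sides at ωB97M-V/def2-TZVP//B3LYP-D3(BJ)/def2-SVP in the gas phase was 13.6 kcal/mol too high.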